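How high is the barrier for this step? To answer that, you begin with the drawing, and here it is: `[CoH:4]<-1(<-[CH2:6]=[CH:2]1Cc1ccc(OC(=O)C2CCNCC2)c(c1)OC)(<-[C-]#[O+])(<-[P:5](c1ccccc1)(c1ccccc1)c1ccccc1)<-[C-:1]#[O+]>>[Co:4]([CH2:6][CH2:2]Cc1cc(c(OC(=O)C2CCNCC2)cc1)OC)(<-[C-:1]#[O+])(<-[C-]#[O+])<-[P:5](c1ccccc1)(c1ccccc1)c1ccccc1`. What kind of step are you looking at? The step is a hydride shift from cobalt to the inner carbon of a bound alkene. What sits on the metal? In the starting complex Co4 holds triphenylphosphine and two carbon monoxide ligands, and the same metal also holds H4 and the alkene C2-C6. Now look past the metal: C2 carries a benzyl group, and its ring bears a methoxy group and a piperidine carboxylate ester. Which atoms carry the change? C2-H4 forms while Co4-H4 and Co4-C2 turn into an agostic contact. The alkene starts lined up with the bond from Co4 to H4. Both geometries and energies come from OrbMol v2, a neural network potential; OrbMol v2 imitates ωB97M-V/def2-TZVPD, and a small network taught at this level on similar steps corrected both geometries and energies. All three points were treated with paired spins, as a singlet.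

The forecaster saw the structures, the type of step, the method and a remark on the start, but no number. The forecaster reasoned that the metal began with a full electron count and that insertion would leave Co4 with one donor site fewer, as an alkyl held through C6. It expected a weak contact from the new carbon-hydrogen bond at C2 to repay part of that loss. It judged that hydrogen shifts easily, as its spherical orbital can bond in several directions at once, and it expected a small barrier with Co4, H4, C2 and C6 all joined in the saddle point. It reasoned that the strong phosphorus donor would weaken and polarise the metal-hydrogen bond, while the withdrawing carbonyls would make the metal willing to release C2. It took the bulk of the phosphine to favour the product a little, and it treated the ester and the piperidine as remote spectators. It judged the energy change modestly downhill, as new carbon-hydrogen and metal-carbon bonds replaced the metal-hydrogen bond and the alkene pi bond, with the open site at the metal limiting the gain. Finally, it placed the saddle point early to central, with Co4-H4 only a little stretched and C2-H4 still long.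

What, then, did the calculation find? Numbers mean gas-phase electronic energy, counted from the starting form. The step takes a climb of 1.5 kcal/mol to the saddle point. A single initial conformer underlies the barrier. The forecast of 8.0 kcal/mol for the barrier proved 6.5 kcal/mol too high. And where does the step end? Counted from the start, the final form is 1.9 kcal/mol lower. For the end minus the start the forecast came to -6.0 kcal/mol, 4.1 kcal/mol too low.

Which lengths tell you about the saddle point? At the transition state C2-H4 is 1.64 Å, in the second minimum 1.24 Å. On C2-H4 at the transition state the forecaster gave 1.66 Å, which is 0.02 Å too long. Co4-H4 is 1.47 Å in the first minimum, 1.49 Å in the transition structure and 1.63 Å in the second minimum. The guess for Co4-H4 at the saddle point, 1.54 Å, proved 0.05 Å too long. And the hold of the metal on C2? Co4-C2 is 2.21 Å in the first minimum, 2.14 Å at the saddle and 2.15 Å in the second minimum. At the transition state Co4-C6 is 2.08 Å, in the second minimum 1.97 Å, and C2-C6 stands at 1.40 Å at the saddle point, against 1.36 Å in the first minimum and 1.47 Å in the second minimum. What about the ligands? Co4-P5 stands at 2.17 Å at the transition state, against 2.19 Å in the first minimum and 2.14 Å in the second minimum, and Co4-C1 runs from 1.76 Å in the first minimum to 1.79 Å at the saddle point and to 1.82 Å in the second minimum. At the start P5 stands opposite H4 on Co4, and at the end it still stands opposite H4. What becomes of H4 in the final form? Though it is not drawn, at the end H4 and C2 are still held by Co4, an agostic contact.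

What must you keep in mind when you read these figures? One barrier of the step, forward or back, lies near the method's error. Electronic energies hold no zero-point energy, and a hydrogen moves in this step. Forms with the ligands rearranged were not computed. No other reactive group of the molecule was examined. The other steps of the cycle were not calculated. The calculation did not choose which carbon ends on cobalt; the drawing set it.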